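In `COC(=O)[C:5](C#N)=[N+:3]=[N-:6].[CH2:2]=[CH2:8]>>COC(=O)[C@@:5]1(C#N)[N:3]=[N:6][CH2:8][CH2:2]1`, the bonds to be made are C5-C2 and N6-C8, while C5-N3 and C2-C8 each drop to a single bond. The step drawn here, read from left to right, is a 1,3-dipolar cycloaddition of a diazo compound to an alkene. On the left stands the diazo compound `COC(=O)[C:5](C#N)=[N+:3]=[N-:6]`. Its C5 carries a methyl ester group and a cyano group and is doubly bonded to N3, which is doubly bonded in turn to the terminal N6. The drawing places a formal positive charge on N3 and a formal negative charge on N6. The alkene is ethene, `[CH2:2]=[CH2:8]`, whose two methylene ends are C2 and C8, with no substituent on either. On the right stands a single molecule, `COC(=O)[C@:5]1(C#N)[CH2:2][CH2:8][N:6]=[N:3]1`, a neutral ring of five atoms. Going round it, C5 is joined to N3, N3 to N6, N6 to C8, C8 to C2 and C2 back to C5. N3 and N6 are joined by a double bond within the ring, and neither nitrogen carries a formal charge in the product. C5 there bears four different groups, the ester group, the cyano group, N3 and C2, and it is drawn as a stereocentre with one defined configuration. Each reaction energy is taken between the separate, relaxed molecules of the two sides; both levels are run on one set of geometries, from B3LYP-D3(BJ)/def2-SVP; electronic energies in the gas phase are used throughout. At B3LYP-D3(BJ)/def2-SVP this step's reaction energy is -26.1 kcal/mol; at B3LYP-D3(BJ)/def2-TZVP it is -22.0 kcal/mol: a shift of +4.1 kcal/mol. Among the 719 steps counted for this class, the shift has its median at +4.7 kcal/mol; +3.8 kcal/mol to +6.3 kcal/mol holds eight of ten; among those counted, this step lies inside that span. For a further step in this class, add 4.7 kcal/mol to the value at B3LYP-D3(BJ)/def2-SVP, and the result estimates that step's reaction energy at B3LYP-D3(BJ)/def2-TZVP, usually to within 1.6 kcal/mol, as far as that span reaches from the median; that margin is on the change of level alone. Worked on this step, -26.1 kcal/mol plus 4.7 kcal/mol makes -21.4 kcal/mol; at B3LYP-D3(BJ)/def2-TZVP the calculation gives -22.0 kcal/mol; the two values lie 0.6 kcal/mol apart, inside the margin.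

How often such an estimate holds was counted on some computed cases of the class; for further cases it may hold less often.

For steps of this kind the more reliable ωB97M-V/def2-TZVP puts the reaction energy about 11 kcal/mol lower than B3LYP-D3(BJ)/def2-TZVP does, which would make it about -33 kcal/mol for this step.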